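I have three bonds to track in `C[C:8](C)=[O+:1][O-:7].CC(=O)OCC[SH:9]>>CC(=O)OCC[S:9][C:8](C)(C)[O:1][OH:7]`: C8-S9 forms, O7-H9 forms, S9-H9 breaks. As drawn, from left to right, this step is an addition of the S-H bond of a single thiol molecule across a carbonyl oxide, computed in the gas phase. Partner A is `C[C:8](C)=[O+:1][O-:7]`, which bears O1, O7 and C8, and partner B is `CC(=O)OCC[SH:9]`, which bears H9 and S9. I read the two sides next. C8 carries two methyl groups and a double bond to O1. O1 holds the formal plus charge, O7 the formal minus charge. S9 carries H9 and a two-carbon chain that ends in the ester group. On the product side C8 is bonded to S9, O1 and both methyl groups, and the former H9 is bonded to O7. So C8-O1 drops to a single bond. No bond of the ester group changes as drawn.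

That leaves my questions. How long are the three bonds at the saddle point? Where does the saddle point lie between the two ends? Does H9 leave S9 and reach O7 as one motion? Which partner pays for the bending? How high is the barrier, and where does the step end?

I take geometry now. The saddle point has lengths of 2.60 Å for C8-S9 and 1.53 Å for O7-H9 and 1.47 Å for S9-H9 at the transition state. For the start of the breaking bond I note an S9-H9 distance of 1.37 Å at the reactant end of the path. For the forming bonds I note an O7-H9 distance of 0.98 Å at the product end of the path and a C8-S9 distance of 1.87 Å.

Next I want a yardstick. By bond order is meant the Wiberg bond order in the IAO basis, by charge the IAO charge, at B3LYP-D3(BJ)/def2-SVP. The saddle point has C8-S9 with a bond order of 0.27 at the transition state, O7-H9 with a bond order of 0.23 and S9-H9 with a bond order of 0.73. For the bond drawn double on the left, I read C8-O1 with a bond order of 1.37. Bond by bond, C8-S9 has made 29% of its change in bond order, O7-H9 has made 24% of its change in bond order, and S9-H9 has made 21% of its change in bond order. Where does that place the saddle point? On average the three forming and breaking bonds stand at 25% of their change in bond order, and the transition state is early.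

Now the motion of H9. Along the path O7-H9 and S9-H9 change together, and at the transition state, O7-H9 and S9-H9 are about equally far along. Does the path pause anywhere? Along the path the bonds change in one stage, with a synchronicity of 0.92 at the transition state.

I turn to energies. The setting, unless another is named: enthalpy, ωB97M-V/def2-TZVP//B3LYP-D3(BJ)/def2-SVP, the gas phase, with a barrier measured from the separated molecules. What does it cost to bend each partner into shape? The electronic distortion energy of partner B at B3LYP-D3(BJ)/def2-SVP in the gas phase, 4.0 kcal/mol, is smaller than that of partner A, 11.1 kcal/mol. Then I turn to the contact, where the calculation has an electronic interaction energy of -27.4 kcal/mol between the two distorted partners at the transition state at B3LYP-D3(BJ)/def2-SVP in the gas phase.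

How high is the barrier? The calculation gives a barrier that comes to -5.2 kcal/mol in enthalpy above the separated molecules at ωB97M-V/def2-TZVP//B3LYP-D3(BJ)/def2-SVP in the gas phase. Beside it stands a barrier that comes to 5.7 kcal/mol in enthalpy above the complex of the two partners at ωB97M-V/def2-TZVP//B3LYP-D3(BJ)/def2-SVP in the gas phase. Counted from the separated molecules this barrier is negative: the two first bind to a complex 10.9 kcal/mol below them, and the saddle point still lies below where they started. Where does the step end? I arrive at a -41.9 kcal/mol reaction energy in enthalpy between the separate, relaxed molecules of the two sides at ωB97M-V/def2-TZVP//B3LYP-D3(BJ)/def2-SVP in the gas phase.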